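What sits on the reacting atoms? The drawing answers that: `[C@H]1(C(C)C)[C@@H](C[C@@H](CC1)C)OC(=O)/[CH:1]=[CH:8]/c1c(cccc1)[N+]([O-])=O.[cH:6]1[cH:9]o[cH:2][cH:7]1>>c1ccc(c(c1)[C@H:8]1[C@@H:9]2O[C@H:2]([C@@H:1]1C(=O)O[C@@H]1C[C@@H](CC[C@H]1C(C)C)C)[CH:7]=[CH:6]2)[N+](=O)[O-]`. C1 and C8 are the alkene carbons of the substrate. C1 carries the ester group, and C8 carries a phenyl ring with a nitro group in the ortho position. In the furan, C2 and C9 flank the ring oxygen, and C6 and C7 lie between them. What has to change? C8-C9 and C1-C2 form, C1-C8 becomes single, and C6-C7 becomes a double bond. In kind, the step is a Diels-Alder reaction.

What could be foreseen from this drawing? The forecaster had the drawings, the changing bonds, the method and what was asked, and no number. The furan would be expected to pay by losing the stabilisation of its ring. The forecaster reasoned that the alkene would partly lose its conjugation with the ester group and the aryl ring. Against that, the ester and nitro groups should lower the acceptor orbital. The forecaster judged the barrier by weighing these effects. The forecaster reasoned that the ester group would polarise the double bond and make C8 the more electrophilic carbon. The ortho-nitrophenyl ring should oppose this somewhat, but its twist out of plane should weaken that influence. The forecaster concluded that C8-C9 would be the shorter forming bond at the transition state and C1-C2 the longer. Both geometries and energies were obtained with the neural network potential OrbMol v2. The potential stands in for ωB97M-V with def2-TZVPD. A small network taught on related steps at the potential's target DFT level corrected both geometries and energies.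

What do the two distances actually measure? The saddle point shows C8-C9 at 2.11 Å and C1-C2 at 2.09 Å. The guess of 2.12 Å for C8-C9 ended up 0.01 Å too long. The forecast of 2.28 Å for C1-C2 was 0.19 Å too long. The product side has C8-C9 measuring 1.57 Å at the product end of the path and C1-C2 at 1.55 Å in the path's last minimum.

Charges and Wiberg bond orders were computed with GFN2-xTB. How much bond stands at those distances at the transition state? The forming bonds carry a bond order of 0.37 for C8-C9 in the transition structure and a bond order of 0.38 for C1-C2. The old alkene bond shows a bond order of 1.40 for C1-C8. Around the furan ring there are a bond order of 1.29 for C9-C6, a bond order of 1.57 for C6-C7 and a bond order of 1.29 for C7-C2.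

How high does the barrier lie, then? Gas-phase electronic energy is meant, measured from the separated molecules. The computation gives a barrier that comes to 17.5 kcal/mol. The blind forecast of 21.0 kcal/mol for the barrier came out 3.5 kcal/mol too high. And what of the product side? There stands a reaction energy that comes to -11.8 kcal/mol between the separate, relaxed molecules of both sides. One initial conformer lies behind the barrier. The carbonyl group on the alkene lies away from the diene (exo), and the other approach is not told here.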